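The atoms and their connections stay the same on both sides of this step, and one drawing serves for start and end. `C1[C@@H:5]([N:4]([CH3:1])[C:7]([c:6]2ccc(C(F)(F)F)c[cH:2]2)=[O:3])[C@H](CCC1)N1CCCC1`

I read the drawing from the middle. C7 carries O3, the aryl carbon C6 and N4. N4 carries the methyl carbon C1 and the ring carbon C5. C5 belongs to a cyclohexane ring, and its neighbour in that ring bears the nitrogen of a pyrrolidine ring. The benzene ring holds a trifluoromethyl group para to C6.

No bond forms or breaks: this is a turn around the carbon-nitrogen bond of a tertiary amide. I now have my questions. Which group sits beside O3 at each end? How far does C7-N4 stretch on the way? Do the three bonds at N4 stay in one plane? Do the bonds flanking the moving part join in? I need shapes first.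

Energies and coordinates were computed with the neural network potential OrbMol v2. I begin with O3 and its neighbours. The side of O3 is held by C5 in the first minimum and by C1 in the second minimum. At the transition state C5 and C1 straddle the carbonyl plane and lean toward O3. Two torsions follow the turn. In the first minimum the dihedral angle O3-C7-N4-C1 is about 170°, at the transition state 45°, in the second minimum about 10°. The torsion angle O3-C7-N4-C5 goes from about -5° in the first minimum to -80° at the saddle point and to about -130° in the second minimum.

Now I check the moving bond. C7-N4 is 1.36 Å in the first minimum, 1.43 Å at the saddle and 1.38 Å in the second minimum. I look at N4 next. The sum of the three bond angles at N4 is 360° in the first minimum, about 330° at the saddle and 349° in the second minimum. I move to the aryl side. C7-C6 turns as well on the way. The twist about C7-C6 (zero when flat) is about 50° in the first minimum, about 20° at the saddle and about 50° in the second minimum. C7-C6 is 1.50 Å at all three points. I cross to the cyclohexane side. A turn about N4-C5 comes with the motion. The carbonyl comes last. C7-O3 stands at 1.21 Å at the saddle point, against 1.22 Å in the first minimum and 1.22 Å in the second minimum.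

The potential stands in for ωB97M-V/def2-TZVPD. I turn to the energies.

Barriers start from the starting form, as gas-phase electronic energy, where nothing else is named. I get a barrier of 12.7 kcal/mol in electronic energy.

One starting conformer underlies the barrier. I note 12.4 kcal/mol as the free energy of activation at 298 K (Grimme's treatment of low modes). The second minimum sits 10.9 kcal/mol above the first in electronic energy. The free energy of the step at 298 K comes to 11.5 kcal/mol. I also have a barrier of 1.8 kcal/mol in electronic energy for the way back.

Just one of the two paths over the top was followed.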